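I look at the drawing before anything else: `COc1cccc([C:3](=O)[O:7]/[CH:6]=[N:4]/C)c1>>COc1cccc([C:3](=O)[N:4](C)[CH:6]=[O:7])c1`. C3 is a carbonyl carbon on a benzene ring, and that ring carries a methoxy group meta to it. O7 joins C3 to C6. C6 holds one hydrogen and a double bond to N4. N4 carries a methyl group. So the acyl group sits on oxygen at the left and on nitrogen at the right. I commit to the bond changes now. N4-C3 forms and O7-C3 breaks. C6-O7 rises to a double bond, and C6-N4 drops to a single bond. As drawn, from left to right, this step is a Mumm rearrangement.

What might this cost? The forecaster reasoned that N4 should reach C3 through a small ring. It reasoned that so small a ring should make the shift costly. The forecaster judged N4 to be only weakly nucleophilic. It expected conjugation with the aryl ring to deactivate C3. It thought the methoxy group should help very little. The forecaster assumed that forming one bond while breaking the other should limit charge build-up. The forecaster argued that the amide-type links of the product should be worth more than the imidate. It also expected a carbon-oxygen double bond in place of a carbon-nitrogen double bond to pay off. It expected the step to be clearly exothermic.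

Now I want an energy. Energies are given in electronic energy at ωB97M-V/def2-TZVP//B3LYP-D3(BJ)/def2-SVP in the gas phase, unless something else is named, and a barrier is counted from the reactant at its lowest located minimum. How high is the saddle point? The calculation gives a barrier of 25.2 kcal/mol in electronic energy above the reactant at its lowest located minimum at ωB97M-V/def2-TZVP//B3LYP-D3(BJ)/def2-SVP in the gas phase. The blind forecast of 29.0 kcal/mol for the barrier in electronic energy above the reactant at its lowest located minimum at ωB97M-V/def2-TZVP//B3LYP-D3(BJ)/def2-SVP in the gas phase came out 3.8 kcal/mol too high.

I can count from a second place. The path has its own minimum at the reactant end. That zero yields a barrier of 23.0 kcal/mol in electronic energy above the minimum at the reactant end of the path at ωB97M-V/def2-TZVP//B3LYP-D3(BJ)/def2-SVP in the gas phase.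

Next I keep the geometries and swap only the method for the energy. My reference is a barrier of 23.4 kcal/mol in electronic energy above the reactant at its lowest located minimum at B3LYP-D3(BJ)/def2-SVP in the gas phase. Going from B3LYP-D3(BJ)/def2-SVP to M06-2X/6-31G(d)//B3LYP-D3(BJ)/def2-SVP, in electronic energy in the gas phase, raises the barrier, counted from the reactant at its lowest located minimum, by 5.3 kcal/mol. Going from B3LYP-D3(BJ)/def2-SVP to ωB97X-D/def2-TZVP//B3LYP-D3(BJ)/def2-SVP, in electronic energy in the gas phase, raises the barrier, counted from the reactant at its lowest located minimum, by 1.7 kcal/mol.

Where does the step lead? The path ends with a reaction energy in electronic energy between the minima at the two ends of the path at ωB97M-V/def2-TZVP//B3LYP-D3(BJ)/def2-SVP in the gas phase that comes to -15.1 kcal/mol. The geometry's own method has a reaction energy in electronic energy between the minima at the two ends of the path at B3LYP-D3(BJ)/def2-SVP in the gas phase that comes to -17.0 kcal/mol. I close on a reaction energy in electronic energy between the separate, relaxed molecules of the two sides at ωB97M-V/def2-TZVP//B3LYP-D3(BJ)/def2-SVP in the gas phase that comes to -18.1 kcal/mol. The blind forecast of -17.0 kcal/mol for the reaction energy in electronic energy between the separate, relaxed molecules of the two sides at ωB97M-V/def2-TZVP//B3LYP-D3(BJ)/def2-SVP in the gas phase came out 1.1 kcal/mol too high, which counts as a hit.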